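`c1cc([C:6]2=[CH:7][CH2:9]O[CH2:5]2)ccn1>>c1cc(-[c:6]2[cH:7][cH:9]o[cH:5]2)ccn1.[H][H]`

`c1coc([C:6]2=[CH:7][CH2:9]O[CH2:5]2)c1>>c1coc(-[c:6]2[cH:7][cH:9]o[cH:5]2)c1.[H][H]`

The pair shown is made of two reactions of a single class: each time, from left to right as drawn, a loss of dihydrogen from a five-membered ring (a 1,4-elimination across the ring).

One group separates the two structures: on C6 the 4-pyridyl member carries a pyridine ring, joined through the carbon opposite its nitrogen, and the 2-furyl member carries a furan ring, joined through the carbon next to its oxygen. On the left-hand side of each reaction stands one molecule, a five-membered ring of C5, C6, C7, C9 and one oxygen, with a double bond between C6 and C7; C5 and C9 are the two ring carbons bonded to the oxygen, and each bears two hydrogens. On the right-hand side stand two molecules: a furan ring bearing the group on C6, and dihydrogen. The same bonds change in both members. H5-C5 breaks, C9-H9 breaks, and the new bond H5-H9 forms. In the ring, C5-C6 rises to a double bond, C7-C9 rises to a double bond, and C6-C7 drops to a single bond. The changed group thus sits on C6, an atom with two ring bonds that change, and next to C5, which gives up H5; C9, which gives up H9, lies further off, beyond C7.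

A difference of 1.0 kcal/mol or less is too close to call; above that, the lower reaction energy is the more negative or less positive one; the four numbers rest on the structures optimised in the gas phase; only the medium changes; the reaction energies stay electronic and at B3LYP-D3(BJ)/def2-SVP; for both members the reaction energy is taken between the separate, relaxed molecules of the two sides, right-hand side less left-hand side.

The reaction energies in the gas phase are 13.3 kcal/mol (the 4-pyridyl member) and 14.4 kcal/mol (the 2-furyl member): the 4-pyridyl member is lower in reaction energy by 1.1 kcal/mol.

Taken in a conductor-like polarizable continuum model of acetonitrile, the reaction energy is 13.5 kcal/mol in the 4-pyridyl member's case and 14.6 kcal/mol in the 2-furyl member's: the 4-pyridyl member is lower in reaction energy by 1.1 kcal/mol.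

Run the 2-furyl member's reaction forwards and the 4-pyridyl member's backwards, on paper: the energy of that exchange is the 2-furyl member's reaction energy less the 4-pyridyl member's.

From the gas phase to the conductor-like model of acetonitrile, +0.2 kcal/mol is the shift of the 4-pyridyl member's reaction energy and +0.2 kcal/mol that of the 2-furyl member's: the difference stays at +1.1 kcal/mol, the same to the tenth.

From 215 reactions of this class 247 pairs were formed and counted: this change of medium shifts a reaction energy by 1.1 kcal/mol and the difference within a pair by 0.2 kcal/mol, median sizes; in eight pairs out of ten the difference changes by at most 0.4 kcal/mol; a lower member can be named in the gas phase in 97 pairs: in the conductor-like model of acetonitrile the same member is lower in 90, the other in none, and the call is too close in 7; this pair is one of the pairs counted for the class.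

Given a further pair from this class, no correction is applied: the difference in the gas phase is taken over in the conductor-like model of acetonitrile, and eight times out of ten that misses by 0.4 kcal/mol or less; the lower member stays the lower in 90 of 97 pairs that can be ranked; single reaction energies are shifted at least twice as much, 1.1 kcal/mol against 0.2 kcal/mol in the median; what is measured is the change of medium, not the error of the continuum model.

The rule holds exactly here: the difference is the same to the tenth at both settings; and the 4-pyridyl member keeps the lower reaction energy from the gas phase to the conductor-like model of acetonitrile.

How often such an estimate holds was counted on some computed cases of the class; for further cases it may hold less often.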